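Two reactants, one difference. The methyl member is `[H]/N=[C:1](/N)[C:8](=C)[C:4](C)=[O:9]` and the hydrogen member is `[H]/N=[C:1](/N)[C:8](=C)[CH:4]=[O:9]`. In both, the amidine carbon C1 carries its two nitrogens and is bonded to C8, the carbon that also bears the terminal methylene group. C8 is bonded to the carbonyl carbon C4, and C4 is double-bonded to O9. The products are `[H]/N=[C:1](/N)[O:9][C:4](C)=[C:8]=C` and `[H]/N=[C:1](/N)[O:9][CH:4]=[C:8]=C`. Setting reactant and product side by side, C1-C8 breaks and C1-O9 forms. C4-O9 drops to a single bond, and C4-C8 rises to a double bond, which gives the allene unit. The reacting atoms C1, C8, C4 and O9 make a ring of four atoms at the saddle point.

The group that varies sits on C4. That atom is bonded to C8 and to O9, each of which gains or loses a bond to C1, while C4 itself keeps the same neighbours on both sides.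

The forecaster pictured a polar saddle point, with positive character on the amidine carbon and negative charge spread over the carbon and oxygen flanking the varied position. The forecaster reasoned that a methyl group there would push electron density into a fragment carrying surplus charge and would destabilise the saddle point. It reasoned that a ketone should be a better stabilised carbonyl than an aldehyde, so that the methyl reactant would sit further beneath its saddle point. The forecaster thought that the methyl group would also come near the migrating amidine group in the tight ring. The forecaster judged each effect to be slight and expected a gap to suit.

For the energies, the level is B3LYP-D3/TZVP in the gas phase and the energies are given in electronic energy, unless something else is named; a barrier is counted from the reactant as the data set optimised it on its own. The energies are the RGD1 data set's own, at B3LYP-D3/TZVP; the set assigned each saddle point to its reaction with a trained classifier and reports no path followed from any of them at a DFT level; bond orders and charges are ours, at B3LYP-D3(BJ)/def2-SVP on the data set's geometries. On which member has the advantage: the blind forecast that the hydrogen member would have the lower barrier does not hold: the barrier in electronic energy at B3LYP-D3/TZVP in the gas phase (above the reactant as the data set optimised it on its own) for the hydrogen member, 80.0 kcal/mol, is higher than that for the methyl member, 77.4 kcal/mol. The calculation gives the difference directly: the barrier in electronic energy at B3LYP-D3/TZVP in the gas phase (above the reactant as the data set optimised it on its own) of the methyl member lies 2.6 kcal/mol below that of the hydrogen member. On the size of the gap: the blind forecast of 2.0 kcal/mol for the gap by which the hydrogen member would lie below the other, both barriers taken in electronic energy at B3LYP-D3/TZVP in the gas phase (above the reactant as the data set optimised it on its own), came out 4.6 kcal/mol too large.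

Next, where the step comes out in energy. The calculation finds that the reaction energy in electronic energy at B3LYP-D3/TZVP in the gas phase (between the molecules of the two sides, each as the data set optimised it on its own) for the hydrogen member, 27.5 kcal/mol, and that for the methyl member, 27.8 kcal/mol, are about the same.

Now the two saddle points. For what follows, the bond orders are of Wiberg's kind, in the IAO basis and the charges are IAO charges, at B3LYP-D3(BJ)/def2-SVP on the data set's geometries. On the position of each saddle point, the transition state is central in both members. Within the methyl member the calculation finds that at the transition state of the methyl member, C1-O9 is less advanced than C1-C8. For the other member, C1-C8 is further along than C1-O9 at the transition state of the hydrogen member. On the charges of the migrating carbon and its two partners, the two members are about the same in the charge on C1, the charge on C8 and the charge on O9, all at the transition state.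

That leaves the distances. The varied group is next to C8, one partner of the breaking bond, and the calculation gives that C1-C8 at the transition state of the hydrogen member, 2.29 Å, is longer than that bond at the transition state of the methyl member, 2.25 Å. It is also next to O9, the atom that receives C1, and the calculation gives that C1-O9 at the transition state of the methyl member, 1.92 Å, is shorter than that bond at the transition state of the hydrogen member, 1.99 Å.

How does the forming distance at the transition state go with the barrier in these two?

In this pair the lower barrier in electronic energy at B3LYP-D3/TZVP in the gas phase goes with the shorter C1-O9 distance at the transition state.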